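`Clc1ccccc1[C:5]#[N+:4][O-:8].C/[CH:3]=[CH:9]\C=O`

Let us start with the ring of five reacting atoms, which we read from C5 through N4 and O8 to C9 and C3, and back to C5. Here is the step as drawn on the board: `Clc1ccccc1[C:5]#[N+:4][O-:8].C/[CH:3]=[CH:9]\C=O>>C[C@H:3]1[C:5](c2ccccc2Cl)=[N:4][O:8][C@H:9]1C=O`. As drawn, from left to right, this step is a 1,3-dipolar cycloaddition of a nitrile oxide to an alkene. Partner A is `[O-:8][N+:4]#[C:5]c1ccccc1Cl`, which bears N4, C5 and O8, and partner B is `C/[CH:3]=[CH:9]\C=O`, which bears C3 and C9.

What has to happen in the drawing? Two bonds form, C5-C3 and O8-C9, and these close the ring. The triple bond C5-N4 becomes a double bond, and C3-C9 drops to a single bond. Now the substituents: C5 bears the chlorophenyl ring, C3 a methyl group and C9 the carbonyl group. N4 carries a formal positive charge and O8 a formal negative one. That leaves us with several open questions. How long are the new bonds at the saddle point? Which of them moves first along the path, and how far has each come? Which partner gives electrons?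

We take the geometry to begin with. The optimised structure has 2.11 Å for C5-C3 and 2.35 Å for O8-C9 at the transition state, and it shows a single imaginary frequency of 395i cm-1. Now for the progress of each bond. By bond order is meant the Wiberg bond order in the IAO basis, by charge the IAO charge, at B3LYP-D3(BJ)/def2-SVP. C5-C3 stands at 36% of its change in bond order at the transition state, and O8-C9 stands at 22% of its change in bond order. As for the sequence, along the path C5-C3 changes before O8-C9. Where does this saddle point lie between the two ends? The transition state is early, and the path runs in one stage.

Next we turn to the electrons. The calculation places a net charge of 0.01 e on partner A at the transition state and a net charge of -0.01 e on partner B at the transition state. On the orbital side, the gap from the HOMO of partner A to the LUMO of partner B at B3LYP-D3(BJ)/def2-SVP, 4.7 eV, is smaller than the gap from the HOMO of partner B to the LUMO of partner A at B3LYP-D3(BJ)/def2-SVP, 5.1 eV.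

Only now do we ask about energies, and we fix the convention for them. The level is ωB97M-V/def2-TZVP//B3LYP-D3(BJ)/def2-SVP in the gas phase, the energies are given in free energy (low modes after Grimme, 1 atm) and a barrier is counted from the complex of the two partners, unless something else is named. How high is the climb? The calculation gives a barrier that comes to 20.5 kcal/mol above the complex of the two partners, in free energy (low modes after Grimme, 1 atm) at ωB97M-V/def2-TZVP//B3LYP-D3(BJ)/def2-SVP in the gas phase. And where does the step end? The computed path closes the ring with a -33.7 kcal/mol reaction energy between the minima at the two ends of the path, in free energy (low modes after Grimme, 1 atm) at ωB97M-V/def2-TZVP//B3LYP-D3(BJ)/def2-SVP in the gas phase.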